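`CC(=O)O[C:6](/[CH:7]=[CH:3]/COC[CH:4]=[CH2:2])=[CH2:1]`

An ester oxygen sits on C6, and C6 is doubly bonded to the terminal methylene carbon C1. Its neighbour C7 is doubly bonded to C3. C3 carries a methylene group that runs through an ether oxygen and a second methylene group to C4, and C4 is doubly bonded to the terminal carbon C2. So a tether of three atoms links C3 to C4, and C1 and C2 are the free ends. The step as drawn is `CC(=O)O[C:6](/[CH:7]=[CH:3]/COC[CH:4]=[CH2:2])=[CH2:1]>>CC(=O)O[C:6]1=[CH:7][C@H:3]2COC[C@H:4]2[CH2:2][CH2:1]1`.

As drawn, from left to right, this step is an intramolecular Diels-Alder reaction.

Two bonds form, C3-C4 and C1-C2. C3-C7, C6-C1 and C4-C2 each drop to a single bond, and C7-C6 rises to a double bond. The product as drawn has a six-membered carbon ring fused to a five-membered ring that holds the ether oxygen, and the ester group stays on the ring double bond.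

The forecaster reasoned that the tether would hold C3 and C4 close together. It expected C3-C4 to form ahead of C1-C2, with C1 and C2 staying farther apart at the far end of the two pi systems. The forecaster thought that both bonds would be made in one transition state, since nothing here would stabilise an open intermediate. The forecaster expected that transition state to sit midway along the path. The forecaster thought the barrier would depend on the alkene at C2 and C4 having no activating group, and it expected slight help from the ester oxygen on C6.

Now to the calculation. From here on, the level is B3LYP-D3(BJ)/def2-SVP in the gas phase, the energies are given in electronic energy and a barrier is counted from the minimum at the reactant end of the path, unless something else is named. Throughout, bond orders are Wiberg bond orders in the IAO basis and charges are IAO charges.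

For the pair C3-C4 and C1-C2, 26% into the stretch of the path in which the bonds change, the electronic energy at B3LYP-D3(BJ)/def2-SVP in the gas phase stands at 13.5 kcal/mol above the minimum at the reactant end of the path; C3-C4 is 2.48 Å long (bond order 0.13), C1-C2 is 2.45 Å long (0.16).

Where does the transition state lie? 45% of the stretch of the path in which the bonds change lies before the transition state. The blind forecast that the transition state would be central does not hold: at the transition state the two forming bonds stand, on average, at 35% of their change in bond order; under 40% counts as early and over 60% as late, so it is early; the per cent of the stretch measures something else, the place on the way.

Next comes the height of that saddle point. For the climb there is a barrier that comes to 22.2 kcal/mol above the minimum at the reactant end of the path, in electronic energy at ωB97M-V/def2-TZVP//B3LYP-D3(BJ)/def2-SVP in the gas phase. Beside it stands a barrier that comes to 17.2 kcal/mol above the minimum at the reactant end of the path, in electronic energy at B3LYP-D3(BJ)/def2-SVP in the gas phase. The blind forecast of 23.0 kcal/mol for the barrier in electronic energy above the minimum at the reactant end of the path at B3LYP-D3(BJ)/def2-SVP in the gas phase came out 5.8 kcal/mol too high.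

On how the bonds move along the path, the blind forecast that the path would run in one stage holds: along the path the bonds change in one stage.

Where on the path does each new bond reach the middle of its change? C3-C4 has made half of its change by 57% of the stretch of the path in which the bonds change, and C1-C2 has made half of its change by 52% of that stretch. As for the sequence, the blind forecast that C3-C4 would change before C1-C2 along the path stays open: the calculation does not settle it.

On the other side of the saddle point, for C3-C4 and C1-C2, 96% into the stretch of the path in which the bonds change, the electronic energy at B3LYP-D3(BJ)/def2-SVP in the gas phase stands at 23.3 kcal/mol below the minimum at the reactant end of the path; C3-C4 is 1.75 Å long (bond order 0.89), C1-C2 is 1.64 Å long (0.96).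

At 96% of that stretch the path is not yet at its end: the energy there lies 17.1 kcal/mol above the minimum at the product end of the path. The calculation gives a reaction energy of -40.4 kcal/mol between the minima at the two ends of the path, in electronic energy at B3LYP-D3(BJ)/def2-SVP in the gas phase.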